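Right, the structures. The reaction as drawn is `Fc1ccc([C:6]#[N+:3][CH2-:9])cc1.CN(C)C(=O)[C:5]#[CH:2]>>CN(C)C(=O)[C:5]1=[CH:2][CH2:9][N:3]=[C:6]1c1ccc(F)cc1`. I take the left partner. C6 carries a fluorophenyl group and is joined to N3 by a drawn triple bond. N3 bears the formal positive charge. C9 stands on N3 as a methylene end and bears the formal negative charge. So the chain of three reacting atoms is C6, N3, C9, with the aryl group at one end and two hydrogens at the other. Now the right partner. C5 carries the dimethylamide group through its carbonyl carbon. C2 carries one hydrogen. C5-C2 is the triple bond. As drawn, from left to right, this step is a 1,3-dipolar cycloaddition of a nitrile ylide to an alkyne.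

Next I count what changes in the drawing. Two bonds form: C6-C5 and C9-C2. I read that straight from the labels of the product. C6 keeps its fluorophenyl group and gains C5 as a neighbour. C9 keeps its two hydrogens and gains C2 as a neighbour. C5-C2 drops to a double bond, and so does C6-N3. No bond is drawn as breaking, and no hydrogen moves between the partners. The product holds a five-membered ring. I walk round it once: C5, C2, C9, N3, C6, and back to C5. The ring takes three atoms from the left partner and two from the right. The fluorophenyl group and the dimethylamide group stand on neighbouring ring atoms, C6 and C5. The formal charges are gone from the drawing.

That settles the drawing, and I move to the path. Unless something else is named, an energy here is an electronic energy at B3LYP-D3(BJ)/def2-SVP in the gas phase, and a barrier is counted from the complex of the two partners. By bond order is meant the Wiberg bond order in the IAO basis, by charge the IAO charge. I look at C6-C5 and C9-C2 along the way. 25% into the stretch of the path in which the bonds change, the electronic energy at B3LYP-D3(BJ)/def2-SVP in the gas phase stands at 5.6 kcal/mol above the complex of the two partners; C6-C5 is 2.54 Å long (bond order 0.13), C9-C2 is 2.50 Å long (0.19).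

Where does the transition state lie? The transition state comes at 28% of the stretch of the path in which the bonds change. How high is the barrier? The climb in the calculation comes to a 5.8 kcal/mol barrier above the complex of the two partners, in electronic energy at B3LYP-D3(BJ)/def2-SVP in the gas phase. Beside it stands a 7.5 kcal/mol barrier above the complex of the two partners, in electronic energy at ωB97M-V/def2-TZVP//B3LYP-D3(BJ)/def2-SVP in the gas phase. Is the transition state early or late? Early or late is judged here by the bond orders: on average the two forming bonds have come 18% of their way at the transition state (early under 40%, late over 60%), which makes it early; the place on the way, in per cent of the stretch, is a second measure.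

Now I return to C6-C5 and C9-C2. 51% into the stretch of the path in which the bonds change, the electronic energy at B3LYP-D3(BJ)/def2-SVP in the gas phase stands at 3.7 kcal/mol below the complex of the two partners; C6-C5 is 2.30 Å long (bond order 0.41), C9-C2 is 2.06 Å long (0.59). The point at 51% of that stretch is not the path's end: its energy stands 82.1 kcal/mol above the minimum at the product end of the path. The calculation finds a reaction energy of -85.8 kcal/mol between the minima at the two ends of the path, in electronic energy at B3LYP-D3(BJ)/def2-SVP in the gas phase.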